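The methoxy member: `C[N+:4](=[CH2:7])[N-:6]C(=O)C(F)(F)F.CO[C:2](C)=[CH2:1]>>CO[C@@:2]1(C)[CH2:7][N:4](C)[N:6](C(=O)C(F)(F)F)[CH2:1]1`. The hydroxymethyl member: `C[N+:4](=[CH2:7])[N-:6]C(=O)C(F)(F)F.C[C:2](CO)=[CH2:1]>>C[N:4]1[CH2:7][C@@:2](C)(CO)[CH2:1][N:6]1C(=O)C(F)(F)F`. Taken from left to right as drawn, each of the two reactions is a 1,3-dipolar cycloaddition of an azomethine imine to an alkene.

The same azomethine imine stands on the left-hand side of the methoxy member and of the hydroxymethyl member: the methylene carbon C7 is double-bonded to N4, which bears a methyl group and a formal positive charge, and N4 is joined to N6, which bears a trifluoroacetyl group and a formal negative charge. Beside it stands an alkene, with a methylene end, C1, double-bonded to C2; C2 carries a methyl group and the group that varies. The right-hand side of each reaction is a single neutral molecule with a five-membered ring of C1, C2, C7, N4 and N6. Two bonds stand there that the left-hand side lacks: C7-C2 forms, and N6-C1 forms. C7-N4 drops to a single bond, C2-C1 drops to a single bond, and the formal charges on N4 and N6 are gone. No pair of atoms bonded on the left-hand side is parted on the right-hand side. The one group changed sits on C2, an atom whose bonds change. In the methoxy member it is a methoxy group, its oxygen bonded to C2. In the hydroxymethyl member it is a hydroxymethyl group, its carbon bonded to C2 and its oxygen one atom away from C2. On the left-hand side this group stands on the alkene carbon; on the right-hand side it stands on the ring carbon between C1 and C7.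

The level B3LYP-D3(BJ)/def2-SVP and electronic energy are common to the four reaction energies; a difference of 1.0 kcal/mol or less is too close to call; above that, the lower reaction energy is the more negative or less positive one; the structures of reactants and products were optimised once, in the gas phase, and both media use them; both reaction energies are defined alike: the difference between the separate, relaxed molecules of the two sides, with the left-hand side subtracted. For the reaction energy in the gas phase the calculation returns -38.2 kcal/mol for the methoxy member and -43.4 kcal/mol for the hydroxymethyl member; the two differ by 5.2 kcal/mol, with the hydroxymethyl member the lower. The methoxy member has a reaction energy of -33.5 kcal/mol in a conductor-like polarizable continuum model of acetonitrile, the hydroxymethyl member one of -39.2 kcal/mol; the two differ by 5.7 kcal/mol, with the hydroxymethyl member the lower. On paper, the hydroxymethyl member's reaction forwards and the methoxy member's backwards add up to an exchange, whose energy is the hydroxymethyl member's reaction energy less the methoxy member's. Putting the conductor-like model of acetonitrile in place of the gas phase shifts the methoxy member's reaction energy by +4.7 kcal/mol and the hydroxymethyl member's by +4.2 kcal/mol: the difference goes from -5.2 kcal/mol to -5.7 kcal/mol, a change of 0.5 kcal/mol. In this class, where 288 pairs of 303 reactions are counted, a reaction energy shifts by 5.5 kcal/mol in the median, a difference by 0.8 kcal/mol (sizes only); eight in ten differences change by 1.6 kcal/mol at most; 200 pairs can be ranked in the gas phase, and in the conductor-like model of acetonitrile the ranking is unchanged in 165, reversed in 3 and lost, as too close, in 32; this pair was itself counted for the class. Given a further pair from this class, the difference in the gas phase serves as the estimate in the conductor-like model of acetonitrile, to within 1.6 kcal/mol eight times out of ten; in 165 of the 200 ranked pairs the lower member stays the same; for a single reaction energy the median shift is 5.5 kcal/mol: at least twice a difference's 0.8 kcal/mol; what is measured is the change of medium, not the error of the continuum model. In this pair the difference changes by 0.5 kcal/mol, within the rule's 1.6 kcal/mol; the hydroxymethyl member stays the lower member, in the gas phase and in the conductor-like model of acetonitrile.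

How often such an estimate holds was counted on some computed cases of the class; for further cases it may hold less often.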